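`N#Cc1ccc([C:5]2=[CH:9][CH2:4]O[CH2:1]2)cc1`

A: H4-H1 forms, while H4-C4 and C1-H1 break. C4 and C1 are the two ring carbons bonded to the oxygen, and each gives up one hydrogen.

B: And the carbon skeleton of that ring?

A: C4-C9 rises to a double bond, C5-C1 rises to a double bond, and C9-C5 drops to a single bond. The reactant `N#Cc1ccc([C:5]2=[CH:9][CH2:4]O[CH2:1]2)cc1` has one double bond in its five-membered ring. The product `N#Cc1ccc(-[c:5]2[cH:9][cH:4]o[cH:1]2)cc1` has two, and `[H][H]` leaves as the second product. The benzene ring with its cyano group stays attached to C5.

B: How high is the saddle point of this step? And when somebody quotes "the barrier" for it, from where is the count made, and with which level of theory?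

A: Let us fix the terms before any number: energies are given in electronic energy at ωB97M-V/def2-TZVP//B3LYP-D3(BJ)/def2-SVP in the gas phase, unless something else is named, and a barrier is counted from the reactant at its lowest located minimum.

B: What comes out on those terms?

A: The calculation finds a barrier in electronic energy above the reactant at its lowest located minimum at ωB97M-V/def2-TZVP//B3LYP-D3(BJ)/def2-SVP in the gas phase that comes to 54.0 kcal/mol.

B: That count opens at the reactant at its lowest located minimum. The path through the saddle point also ends in a minimum on the reactant side. What does a count from that point come to?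

A: Counted that way, the same saddle point carries a barrier in electronic energy above the minimum at the reactant end of the path at ωB97M-V/def2-TZVP//B3LYP-D3(BJ)/def2-SVP in the gas phase that comes to 53.9 kcal/mol.

B: That makes two starting points for one saddle point, each with a number of its own. Now keep the structures as they are and change only the level. What does each level give?

A: Keeping the structures of the saddle point and of the minima on both sides as B3LYP-D3(BJ)/def2-SVP gave them, the barrier in electronic energy above the reactant at its lowest located minimum in the gas phase is 51.2 kcal/mol at B3LYP-D3(BJ)/def2-SVP, 56.3 kcal/mol at M06-2X/6-31G(d), 55.7 kcal/mol at M06-2X/def2-TZVP, 51.2 kcal/mol at PBE0-D3(BJ)/def2-TZVP and 54.0 kcal/mol at ωB97M-V/def2-TZVP.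

B: Five numbers from one set of geometries. Take the level that produced those geometries as the reference. What is the shift for the second entry?

A: Going from B3LYP-D3(BJ)/def2-SVP to M06-2X/6-31G(d)//B3LYP-D3(BJ)/def2-SVP, in electronic energy in the gas phase, raises the barrier, counted from the reactant at its lowest located minimum, by 5.0 kcal/mol.

B: And for the same method with the other basis set?

A: Going from B3LYP-D3(BJ)/def2-SVP to M06-2X/def2-TZVP//B3LYP-D3(BJ)/def2-SVP, in electronic energy in the gas phase, raises the barrier, counted from the reactant at its lowest located minimum, by 4.5 kcal/mol.

B: One more comparison on those structures remains. What does the entry after that one show?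

A: Going from B3LYP-D3(BJ)/def2-SVP to PBE0-D3(BJ)/def2-TZVP//B3LYP-D3(BJ)/def2-SVP, in electronic energy in the gas phase, moves the barrier, counted from the reactant at its lowest located minimum, by 0.1 kcal/mol, which counts as about the same.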